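`CO[C@H:3](C)[CH2:9][S@:7](C)=[O:8]`

Bonds to make and break, by label: H3-O8, H3-C3 and C9-S7, in `CO[C@H:3](C)[CH2:9][S@:7](C)=[O:8]>>CO[C:3](C)=[CH2:9].C[S:7][OH:8]`. The step drawn here, read from left to right, is a sulfoxide syn elimination.

On the left stands one molecule, the sulfoxide `CO[C@H:3](C)[CH2:9][S@:7](C)=[O:8]`. S7 carries a methyl group, O8 and the methylene carbon C9. C9 is joined to C3, and C3 holds H3, a methoxy group and a methyl group. Both C3 and S7 are drawn with a defined configuration. On the right stand two molecules. H3 passes from C3 to O8, where H3-O8 is the new bond and H3-C3 is lost. C9-S7 breaks, and C3-C9 rises to a double bond. That gives the enol ether `[CH2:9]=[C:3](C)OC`, with the methoxy and methyl groups on C3 and a methylene end at C9. The other product is methanesulfenic acid, `C[S:7][OH:8]`, in which S7 bears a methyl group and a single bond to O8.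

One set of geometries, optimised at B3LYP-D3(BJ)/def2-SVP, serves both levels; the comparison is of electronic energies in the gas phase; each reaction energy is taken between the separate, relaxed molecules of the two sides. This step's reaction energy reads -0.6 kcal/mol at B3LYP/def2-SVP and 6.3 kcal/mol at B3LYP-D3(BJ)/def2-SVP: the reaction energy shifts by +6.9 kcal/mol; the two levels give the reaction energy opposite signs. Among the 87 steps counted for this class, the shift has a median of +7.5 kcal/mol, eight of ten from +6.2 kcal/mol to +11.4 kcal/mol; this step is among those counted and lies inside that span. Given a further step of the class, its reaction energy at B3LYP/def2-SVP plus 7.5 kcal/mol stands for the one at B3LYP-D3(BJ)/def2-SVP; 3.9 kcal/mol is the margin, that span's farthest reach from its median; the margin is on the shift between the two levels alone, not on how accurate either level is. Worked on this step, -0.6 kcal/mol plus 7.5 kcal/mol makes 6.9 kcal/mol; the value computed at B3LYP-D3(BJ)/def2-SVP is 6.3 kcal/mol; the two values lie 0.6 kcal/mol apart, inside the margin.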